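`N[CH:6]=[O:1].O=[C:9]1O[CH2:8]1`

Before any energy is quoted, what has to happen to the atoms? C6-C8 forms and C9-O1 forms, while C8-C9 breaks; C6-O1 drops to a single bond. The partners are `N[CH:6]=[O:1]`, an amide whose carbonyl group is C6 and O1, and `O=[C:9]1O[CH2:8]1`, a three-membered ring made of the carbonyl carbon C9, an oxygen and the methylene carbon C8. The product `N[CH:6]1[O:1][C:9](=O)O[CH2:8]1` is a five-membered ring. Reading the drawn structures, the carbonyl pair of the amide goes in between the two ring carbons of its partner: C6 takes C8, O1 takes C9. At the saddle point the reacting atoms C6, O1, C9 and C8 form a ring of four atoms.

A sceptic asks next what a barrier for this step means at all. From which zero is it counted, in which kind of energy, and where were the structures found? The convention comes in here: energies are given in electronic energy at B3LYP-D3(BJ)/def2-SVP in the gas phase, unless something else is named, and a barrier is counted from the separated molecules.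

How high is the climb at the level that found the geometries? The optimised structures yield a barrier in electronic energy above the separated molecules at B3LYP-D3(BJ)/def2-SVP in the gas phase that comes to 45.2 kcal/mol.

Which level stands closest to this one by name, and what does it say of the same stationary points? Single points on the optimised structures return a barrier in electronic energy above the separated molecules at B3LYP/def2-SVP//B3LYP-D3(BJ)/def2-SVP in the gas phase that comes to 49.4 kcal/mol. Put as a shift, at B3LYP-D3(BJ)/def2-SVP, in electronic energy, the D3(BJ) dispersion term lowers the barrier, counted from the separated molecules, by 4.2 kcal/mol.

So much for one family of names. What does a level with another name and another basis set say of the same stationary points? The next single points yield a barrier in electronic energy above the separated molecules at M06-2X/def2-TZVP//B3LYP-D3(BJ)/def2-SVP in the gas phase that comes to 46.3 kcal/mol.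

One level remains, again as single points on the optimised structures. What does it return, and which way does its shift go against the geometry's own level? Here the computed value is a barrier in electronic energy above the separated molecules at ωB97M-V/def2-TZVP//B3LYP-D3(BJ)/def2-SVP in the gas phase that comes to 47.9 kcal/mol. As for the shift, in electronic energy in the gas phase, the change from B3LYP-D3(BJ)/def2-SVP to ωB97M-V/def2-TZVP//B3LYP-D3(BJ)/def2-SVP raises the barrier, counted from the separated molecules, by 2.6 kcal/mol.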